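The forecaster in this case had the drawn structures and the two bonds that change. It had no energy, no distance and no charge from the calculation. The discussion therefore takes the forecast from the structures alone, and only then the calculated values. The reaction as drawn is `[N:3](C/C=C/c1ccccc1)(C)[C@@H]1CCCc2c1cccc2.C[CH2:5][Br:4]>>C[N@@+:3](C/C=C/c1ccccc1)([C@@H]1CCCc2ccccc21)[CH2:5]C.[Br-:4]`. In kind, the step is an SN2 attack on an alkyl halide by a tertiary amine. On the left stand the substrate and the bromoethane. N3 of the substrate carries a methyl group, a cinnamyl group and a benzylic ring carbon of a tetralin unit. C5 is the methylene carbon of the bromoethane and is bonded to Br4. Between the two sides N3-C5 forms and C5-Br4 breaks.

The forecaster reasoned that two neutral partners would give a charge-separated pair. It expected only the attraction within that pair and the polarisable groups on nitrogen to ease this charge. The forecaster judged that the barrier should be high for that reason. It thought bromide should be a good leaving group and the amine a strong nucleophile. The forecaster argued that the three groups on nitrogen should impede the approach to C5. It expected the methyl group on C5 to add to this difficulty. The forecaster assumed that the aryl rings should offer some relief. It concluded that these opposing effects should put the barrier somewhat above that of a simple amine and a methyl halide. The forecaster pictured a late transition state. It reasoned that C5-Br4 should therefore be stretched beyond its normal length. It also expected the groups on nitrogen to keep N3 from closing in on C5 completely, so that N3-C5 should stay clearly longer than a finished bond.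

The neural network potential OrbMol v2 produced both geometries and energies. Gas-phase electronic energy is meant, counted from the complex of both partners, where nothing else is named. The step comes with a 30.3 kcal/mol barrier. The blind forecast of 25.0 kcal/mol for the barrier lies 5.3 kcal/mol under the calculated value. The path started from one initial conformer.

The structure of the saddle point is the next question. GFN2-xTB yielded charges and Wiberg bond orders. The saddle point carries an N3-C5 bond order of 0.33 at the saddle point and a C5-Br4 bond order of 0.53. By these bond orders, the transition state lies earlier than the forecaster pictured. Between the two partners, the substrate has given up charge at the transition state and the bromoethane has taken up charge at the saddle point.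

Distances give the same saddle point in ångström terms. For the bond that breaks, the computation returns C5-Br4 at 1.96 Å at the path's start and a C5-Br4 distance of 2.55 Å at the transition state. The guess of 2.58 Å for C5-Br4 is 0.03 Å longer than the calculated value. The bond that forms comes next, with an N3-C5 distance of 1.52 Å at the product end of the path, set beside an N3-C5 length of 2.06 Å in the transition structure. The guess of 2.02 Å for N3-C5 is 0.04 Å shorter than the calculated value. The potential stands in for ωB97M-V in def2-TZVPD.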